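`C[C:10](=[O:5])[CH:7]=[C:3]=[O:6].FC(F)(F)[C:1]#[CH:9]>>C[c:10]1[o:5][c:1](C(F)(F)F)[cH:9][c:3](=[O:6])[cH:7]1`

`CC(C)O[C:10](=[O:5])[CH:7]=[C:3]=[O:6].FC(F)(F)[C:1]#[CH:9]>>CC(C)O[c:10]1[o:5][c:1](C(F)(F)F)[cH:9][c:3](=[O:6])[cH:7]1`

Each of the two reactions drawn here, read from left to right, is a [4+2] cycloaddition of an alpha-oxoketene with an alkyne to a 4H-pyran-4-one.

The two reactions differ at one place: C10 carries a methyl group in the methyl member and an isopropoxy group, bonded through its oxygen, in the isopropoxy member. Everything else in the drawings is common to both. Each oxoketene is a chain of four atoms, O5, C10, C7 and C3, with C10 doubly bonded to O5, C7 bearing one hydrogen, and C3 the ketene carbon, doubly bonded to both C7 and O6. The alkyne is the same molecule in both reactions: C1 carries the trifluoromethyl group and C9 carries one hydrogen. Two bonds form, O5-C1 and C3-C9, and no bond breaks. These two bonds join the ends of the oxoketene chain to the alkyne carbons. Each product holds a six-membered ring with one oxygen in it. As drawn in that ring, O5-C10 drops to a single bond, C10-C7 rises to a double bond, C7-C3 drops to a single bond, and the triple bond C1-C9 becomes a double bond. The changed group sits on C10, which forms neither new bond; C10 is bonded directly to O5, one end of the new O5-C1 bond, and to C7, which stands between C10 and C3. In each product, O6 is a carbonyl oxygen on C3, the trifluoromethyl group stands on C1 at one side of the ring oxygen O5, and the changed group stands on C10 at the other.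

Which barrier is the lower is said only for gaps over 1.0 kcal/mol; the energies at both levels rest on the geometries optimised at B3LYP-D3(BJ)/def2-SVP; the kind of energy and the medium stay the same throughout: electronic energy, in the gas phase; the zero of both barriers is the separated molecules. The methyl member's barrier stands at 14.7 kcal/mol and the isopropoxy member's at 16.7 kcal/mol at B3LYP-D3(BJ)/def2-SVP: the two lie 2.0 kcal/mol apart, and the methyl member has the lower barrier. At ωB97M-V/def2-TZVP one finds a barrier of 22.7 kcal/mol for the methyl member and of 25.0 kcal/mol for the isopropoxy member: the two lie 2.3 kcal/mol apart, and the methyl member has the lower barrier. The barriers move by +8.0 kcal/mol for the methyl member and by +8.3 kcal/mol for the isopropoxy member between B3LYP-D3(BJ)/def2-SVP and ωB97M-V/def2-TZVP; the isopropoxy member's barrier less the methyl member's makes a gap of +2.0 kcal/mol before the change and of +2.3 kcal/mol after, a move of 0.3 kcal/mol. Taking the counted pairs of the class together, 299 pairs of 216 reactions, by size, the median move is 7.6 kcal/mol for a barrier and 0.5 kcal/mol for a gap, and eight gaps of ten move by 0.9 kcal/mol or less; of the 196 pairs whose gap is called at B3LYP-D3(BJ)/def2-SVP, the order is kept at ωB97M-V/def2-TZVP by 168, turned round by none and too close to call for 28; this pair is one of those counted. As for a further pair of this class, carry the gap over from B3LYP-D3(BJ)/def2-SVP to ωB97M-V/def2-TZVP unchanged and allow 0.9 kcal/mol, which covers eight cases of ten; against a gap's 0.5 kcal/mol, a barrier's own median move is 7.6 kcal/mol: twice as much or more; none of these numbers says how accurate either level is. This pair's gap moves by 0.3 kcal/mol, within the 0.9 kcal/mol that eight of ten keep; the methyl member has the lower barrier at B3LYP-D3(BJ)/def2-SVP and at ωB97M-V/def2-TZVP alike: the order holds.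

How often such an estimate holds was counted on some computed cases of the class; for further cases it may hold less often.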